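On seeing `C[C:4](=[O:3])/[CH:5]=[CH:8]/C(F)(F)F.CO/[CH:2]=[CH:9]/C>>CO[C@H:2]1[O:3][C:4](C)=[CH:5][C@@H:8](C(F)(F)F)[C@@H:9]1C`, the forecaster reasoned that the chain O3, C4, C5, C8 should act as a four-atom heterodiene and that the C9-C2 double bond should be its two-atom partner. The forecaster argued that the carbonyl group and the trifluoromethyl group on C8 should make that chain strongly electron-poor. The methoxy group on C2 should make the alkene electron-rich. The forecaster reasoned that the largest orbital coefficients should sit on C8 and C9. From this one would expect C8-C9 to be well developed at the saddle point. O3-C2 should stay at a much greater distance. Strong push and pull should set the height of the barrier above the prereaction complex, and the forecaster guessed a figure for it. The forecaster concluded that the transition state should be early because only one bond should be substantially developed and the step should clearly release energy.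

What has to be known before any of this can be weighed? The step itself, to begin with, and what its two molecules are. The step drawn here, read from left to right, is a hetero-Diels-Alder reaction of a heterodiene with an alkene. The donor group on the alkene sits under the heterodiene's two inner atoms, and the group on the alkene's other carbon points away from them. Partner A is `C[C:4](=[O:3])/[CH:5]=[CH:8]/C(F)(F)F`, which bears O3, C4, C5 and C8, and partner B is `C/[CH:9]=[CH:2]/OC`, which bears C2 and C9. The drawing can be read without any computer. C8-C9 forms and O3-C2 forms, closing a six-membered ring. C5-C4 rises to a double bond. C4-O3 drops to a single bond, C8-C5 drops to a single bond and C9-C2 drops to a single bond.

A drawing says nothing about the route between its two ends, so the route is the next thing to ask about. Is there an intermediate to reckon with, or a single climb? The path has a single stage.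

With that settled, the geometry at the saddle point can be examined, one gap at a time. How close have the two carbons come? The optimised structure has a C8-C9 distance of 1.99 Å at the transition state; the forecast of 2.05 Å for C8-C9 turned out 0.06 Å too long, which counts as a hit. For scale, the finished ring has a C8-C9 distance of 1.54 Å at the product end of the path.

And the gap between oxygen and carbon on the other side of the ring? The oxygen end shows an O3-C2 distance of 2.39 Å at the transition state. The forecast of 2.75 Å for O3-C2 turned out 0.36 Å too long. For scale again, the finished ring has an O3-C2 distance of 1.43 Å at the product end of the path.

A distance tells where atoms stand, and it tells nothing yet of how much bond exists between them. For that a different measure is needed. The bond orders are of Wiberg's kind, in the IAO basis and the charges are IAO charges, at B3LYP-D3(BJ)/def2-SVP. The two forming bonds come out with a C8-C9 bond order of 0.51 at the transition state and an O3-C2 bond order of 0.18.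

The old skeleton has to be checked as well, since a ring cannot close while its framework stays as drawn. Partner A shows a C5-C4 bond order of 1.32, a C8-C5 bond order of 1.35 and a C4-O3 bond order of 1.51. In partner B the calculation finds a C9-C2 bond order of 1.35.

Raw bond orders still need a yardstick, and the natural one is the whole change from one end of the path to the other. On that yardstick, C8-C9 stands at 52% of its change in bond order, and O3-C2 stands at 19% of its change in bond order. The two forming bonds have made 35% of their change in bond order on average. Where, then, does the saddle point lie along the path? The blind forecast that the transition state would be early holds: the saddle point is early. As for the sequence, along the path C8-C9 changes before O3-C2.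

Has charge moved from one molecule to the other by this point? Partner A has taken up 0.35 e of charge at the transition state, and partner B has given up 0.35 e of charge at the transition state. A total can hide what single atoms do, so two ring atoms deserve a look. O3 goes from a charge of -0.42 e on O3 at the reactant end of the path to a charge of -0.51 e on O3 at the transition state. C2 goes from a charge of 0.05 e on C2 at the reactant end of the path to a charge of 0.16 e on C2 at the transition state.

Only now do energies come in, and each needs its terms stated. Here the level is M06-2X/def2-TZVP//B3LYP-D3(BJ)/def2-SVP in the gas phase, energies are told in electronic energy and a barrier is measured from the complex of the two partners, save where something else is named. Is the step worth climbing for at all? The calculation assigns it a reaction energy of -31.6 kcal/mol at M06-2X/def2-TZVP//B3LYP-D3(BJ)/def2-SVP in the gas phase, in electronic energy, between the minima at the two ends of the path.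

What does reaching the saddle point cost each molecule? The account opens with 22.1 kcal/mol of electronic energy to distort partner A into its transition-state shape at B3LYP-D3(BJ)/def2-SVP in the gas phase. Next comes 15.1 kcal/mol of electronic energy to distort partner B into its transition-state shape at B3LYP-D3(BJ)/def2-SVP in the gas phase. Against these costs stands an electronic interaction energy of -27.6 kcal/mol between the two distorted partners at the transition state at B3LYP-D3(BJ)/def2-SVP in the gas phase.

That leaves the question the whole exercise of reasoning was aimed at. How high is the barrier itself, and how much does the answer depend on the method chosen? On the geometries optimised at B3LYP-D3(BJ)/def2-SVP, the saddle point's and those of the minima on both sides, the barrier in electronic energy above the complex of the two partners in the gas phase comes to 17.0 kcal/mol at B3LYP-D3(BJ)/def2-SVP, 15.6 kcal/mol at PBE0-D3(BJ)/def2-TZVP, 20.6 kcal/mol at ωB97X-D/6-311+G(d,p), 21.6 kcal/mol at ωB97X-D/def2-TZVP and 20.5 kcal/mol at M06-2X/def2-TZVP. The blind forecast of 15.0 kcal/mol for the barrier in electronic energy above the complex of the two partners at M06-2X/def2-TZVP//B3LYP-D3(BJ)/def2-SVP in the gas phase turned out 5.5 kcal/mol too low.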